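`[CH3:8][OH:9].CC(C)OC[C:3](C)=[O:1]>>[CH2:8]=[O:9].CC(C)OC[C@H:3](C)[OH:1]`

`[CH3:8][OH:9].C[C:3](Cc1ccccn1)=[O:1]>>[CH2:8]=[O:9].C[C@H:3](Cc1ccccn1)[OH:1]`

Taken from left to right as drawn, each of the two reactions is an uncatalysed transfer of two hydrogens from an alcohol to a carbonyl group.

Same in both: methanol on the left-hand side, formaldehyde on the right-hand side, and the labels C3, O1, C8, O9, H8 and H9 mark the same atoms in each reaction. The other partner on the left-hand side is a ketone, with C3 as its carbonyl carbon and O1 as its carbonyl oxygen; C3 bears a methyl group and a methylene carbon. On the right-hand side that partner is a secondary alcohol: C3 bears the former H8, and O1 bears the former H9.

Bond changes, the same for the isopropoxy member and the 2-pyridyl member: H8-C3 forms and H9-O1 forms. H8-C8 breaks and O9-H9 breaks. C8-O9 rises to a double bond, and C3-O1 drops to a single bond.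

Now the one group that differs. The isopropoxy member has an isopropoxy group on that methylene carbon, joined through its ether oxygen. The 2-pyridyl member has a pyridine ring there, joined through the ring carbon next to the ring nitrogen. The methylene separates the group from C3, so the group's attaching atom lies two bonds from C3, on the left-hand and right-hand sides alike.

A reaction energy is, for both members, the difference between the separate, relaxed molecules of the two sides, left-hand side subtracted from right-hand side; the level B3LYP-D3(BJ)/def2-SVP and the gas phase are common to the four reaction energies; the same structures, optimised at B3LYP-D3(BJ)/def2-SVP, are used for both kinds of energy, and the harmonic frequencies come from that level; lower means further towards the negative; at 1.0 kcal/mol or less apart, two reaction energies are too close to call; a molecule's zero-point-corrected energy takes in, beside the electronic energy, the energy that its harmonic vibrations keep at absolute zero.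

The isopropoxy member's reaction energy in electronic energy amounts to 4.9 kcal/mol, the 2-pyridyl member's to 3.9 kcal/mol; the two differ by 1.0 kcal/mol: too close to call.

For the reaction energy in the zero-point-corrected energy the calculation returns 5.1 kcal/mol for the isopropoxy member and 4.0 kcal/mol for the 2-pyridyl member; the two differ by 1.1 kcal/mol, with the 2-pyridyl member the lower.

On paper, the 2-pyridyl member's reaction forwards and the isopropoxy member's backwards add up to an exchange, whose energy is the 2-pyridyl member's reaction energy less the isopropoxy member's.

The step from electronic energy to the zero-point-corrected energy changes the reaction energy of the isopropoxy member by +0.2 kcal/mol and that of the 2-pyridyl member by +0.1 kcal/mol; the difference reads -1.0 kcal/mol in electronic energy and -1.1 kcal/mol in the zero-point-corrected energy and so changes by 0.1 kcal/mol.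

Within the class (242 counted pairs from 215 reactions), a reaction energy shifts by 0.3 kcal/mol in the median, a difference by 0.2 kcal/mol (sizes only); eight in ten differences change by 0.4 kcal/mol at most; a lower member can be named in electronic energy in 153 pairs: in the zero-point-corrected energy the same member is lower in 145, the other in none, and the call is too close in 8; the pairs counted for the class include this pair.

For a pair of the class that was not counted, estimate the difference in the zero-point-corrected energy by the one in electronic energy; eight times out of ten the two lie within 0.4 kcal/mol; of the 153 ranked pairs the ranking survives in 145; a difference changes by 0.2 kcal/mol in the median, a reaction energy on its own shifts by 0.3 kcal/mol: more, though not twice as much; the 0.4 kcal/mol reflects how the differences scatter, not how accurate the harmonic treatment is.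

This pair: a change of 0.1 kcal/mol in the difference, within the 0.4 kcal/mol that covers eight pairs in ten; the call is too close in electronic energy; in the zero-point-corrected energy the lower reaction energy belongs to the 2-pyridyl member.

How often such an estimate holds was counted on some computed cases of the class; for further cases it may hold less often.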